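At the reactant end of the path stands `CC(=O)OC[N+:8](=[CH2:2])[CH-:5]/[CH:3]=[CH:7]/C`. N8 carries a formal positive charge and is bonded to three carbons: C2 through a double bond, C5 through a single bond, and the methylene carbon of an acetoxymethyl group through a single bond. C5 carries a formal negative charge and is joined to C3. C3 is double-bonded to C7, and C7 bears a methyl group. C2 and C7 thus stand at the two ends of a chain of five atoms, C2, N8, C5, C3, C7, with no bond between them in this drawing.

At the other end of the path stands `CC(=O)OC[N:8]1[CH2:2][C@@H:7](C)[CH:3]=[CH:5]1`. It is a five-membered ring with one nitrogen and no formal charges, and the acetoxymethyl group stays on that nitrogen. Going round the ring from N8, the atoms run C2, C7, C3, C5. C7 keeps its methyl group and is drawn as a stereocentre.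

As drawn, from left to right, this step is a 1,5-electrocyclisation of a C-vinyl azomethine ylide.

Comparing the two drawings names the bonds in question. C2-C7 is the new bond and closes the ring. C3-C7 drops to a single bond, N8-C2 drops to a single bond, and C5-C3 rises to a double bond. The bonds of the acetoxymethyl group are drawn alike on both sides.

Tracing the step needs two conventions. Unless the sentence names something else, read every energy as electronic energy at B3LYP-D3(BJ)/def2-SVP in the gas phase and every barrier as measured from the minimum at the reactant end of the path. By bond order is meant the Wiberg bond order in the IAO basis, by charge the IAO charge.

The path runs in one stage. The atoms to watch along it are C2 and C7, the two ends of the new bond. Once 25% of the stretch of the path in which the bonds change lies behind, the electronic energy at B3LYP-D3(BJ)/def2-SVP in the gas phase has come to 8.4 kcal/mol above the minimum at the reactant end of the path; C2-C7 measures 2.67 Å (bond order 0.31).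

Where does the transition state lie? 38% of the stretch of the path in which the bonds change lies before the transition state. How high does it stand? The saddle point carries a 9.3 kcal/mol barrier above the minimum at the reactant end of the path, in electronic energy at B3LYP-D3(BJ)/def2-SVP in the gas phase. Beside it stands an 8.0 kcal/mol barrier above the minimum at the reactant end of the path, in electronic energy at ωB97M-V/def2-TZVP//B3LYP-D3(BJ)/def2-SVP in the gas phase.

How far has the forming bond come at the transition state? Early or late is judged here by the bond order: the forming bond has come 30% of its way at the transition state (early under 40%, late over 60%), which makes it early; the place on the way, in per cent of the stretch, is a second measure. At what place on the stretch is C2-C7 half changed? C2-C7 is half changed at 51% of the stretch of the path in which the bonds change.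

C2-C7 remains the bond to look at. Once 76% of the stretch of the path in which the bonds change lies behind, the electronic energy at B3LYP-D3(BJ)/def2-SVP in the gas phase has come to 4.8 kcal/mol below the minimum at the reactant end of the path; C2-C7 measures 2.00 Å (bond order 0.83).

The point at 76% of that stretch is not the path's end: its energy stands 37.0 kcal/mol above the minimum at the product end of the path. The step has a reaction energy of -41.8 kcal/mol between the minima at the two ends of the path, in electronic energy at B3LYP-D3(BJ)/def2-SVP in the gas phase.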